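The forecaster could see the two drawn molecules, the bonds that change, the level and the medium, and it could see no number of the calculation. The reaction as drawn is `Clc1ccccc1[N:3]=[N+:1]=[N-:6].CC(=O)O[CH:8]=[CH2:7]>>CC(=O)O[C@H:8]1[N:6]=[N:1][N:3](c2ccccc2Cl)[CH2:7]1`.

As drawn, from left to right, this step is a 1,3-dipolar cycloaddition of an azide to an alkene.

Partner A is `[N-:6]=[N+:1]=[N:3]c1ccccc1Cl`, which bears N1, N3 and N6, and partner B is `[CH2:7]=[CH:8]OC(C)=O`, which bears C7 and C8. In the drawing, N3 carries the chloroaryl ring and N6 is the terminal nitrogen of the azide. C8 carries the acetoxy group and C7 is the methylene end. Two bonds form, N3-C7 and N6-C8, and a five-membered ring closes.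

How high should the barrier be? The forecaster reasoned that N3 would be the more nucleophilic end of the azide and N6 the more electrophilic one. It reasoned that the acetoxy oxygen would make C7 the more nucleophilic end of the alkene and leave C8 comparatively electron-poor. The forecaster concluded that pairing N3 with C7 and N6 with C8 would miss the natural match. It expected a barrier somewhat above that of a well-matched pairing.

How long should the two forming bonds be at the transition state? The forecaster expected them to be unequal. It reasoned that the bond to the unsubstituted carbon C7 should form more readily and be the shorter one. The forecaster argued that the substituted carbon C8 and its acetoxy group would hinder approach and leave N6-C8 the longer bond.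

Where on the path should the transition state stand? The forecaster pictured both bonds still long and both partners still close to their original shapes. It concluded that the transition state would be central.

What does the path look like? In the calculation, the path has a single stage, and the saddle point has a single imaginary frequency of 417i cm-1.

How high is the climb? What follows is electronic energy at ωB97M-V/def2-TZVP on geometries from B3LYP-D3(BJ)/def2-SVP in the gas phase, with each barrier counted from the complex of the two partners, wherever nothing else is named. A first figure is a barrier of 15.0 kcal/mol in electronic energy above the separated molecules at B3LYP-D3(BJ)/def2-SVP in the gas phase. The figure for this question is a barrier of 23.5 kcal/mol in electronic energy above the complex of the two partners at ωB97M-V/def2-TZVP//B3LYP-D3(BJ)/def2-SVP in the gas phase. The blind forecast of 23.5 kcal/mol for the barrier in electronic energy above the complex of the two partners at ωB97M-V/def2-TZVP//B3LYP-D3(BJ)/def2-SVP in the gas phase turned out exactly right, which counts as a hit. The step as a whole comes with a -25.2 kcal/mol reaction energy in electronic energy between the minima at the two ends of the path at ωB97M-V/def2-TZVP//B3LYP-D3(BJ)/def2-SVP in the gas phase.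

What are the lengths at the saddle point? The optimised structure has N3-C7 measuring 2.10 Å at the transition state. The forecast of 2.15 Å for N3-C7 turned out 0.05 Å too long, which counts as a hit. The second new bond appears with N6-C8 measuring 2.10 Å. The forecast of 2.30 Å for N6-C8 turned out 0.20 Å too long. The finished ring has N3-C7 measuring 1.46 Å at the product end of the path and N6-C8 measuring 1.48 Å.

What does the deformation of each molecule cost? Partner A carries an electronic distortion energy of partner A of 21.7 kcal/mol at B3LYP-D3(BJ)/def2-SVP in the gas phase. Partner B carries an electronic distortion energy of partner B of 11.5 kcal/mol at B3LYP-D3(BJ)/def2-SVP in the gas phase. Against these stands an electronic interaction energy of -18.1 kcal/mol between the two distorted partners at the transition state at B3LYP-D3(BJ)/def2-SVP in the gas phase.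

The bond orders are of Wiberg's kind, in the IAO basis and the charges are IAO charges, at B3LYP-D3(BJ)/def2-SVP. How far have the bonds come at the saddle point? The new bonds show a bond order of 0.36 for N3-C7 at the transition state and a bond order of 0.38 for N6-C8. The bonds of the two partners stand at a bond order of 1.38 for N3-N1, a bond order of 1.49 for C7-C8 and a bond order of 2.08 for N6-N1. N3-C7 has made 37% of its change in bond order, and N6-C8 has made 38% of its change in bond order. The two forming bonds have made 38% of their change in bond order on average. The blind forecast that the transition state would be central does not hold: the transition state is early.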